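The forecaster could see the two structures, the bonds that change, the level and the medium, and it could see no number from the calculation. The drawing it had is this: `Fc1ccc([N:9]=[N+:8]=[N-:2])cc1.CCO[C:1]#[CH:7]>>CCO[c:1]1[n:9](-c2ccc(F)cc2)[n:8][n:2][cH:7]1`. As drawn, from left to right, this step is a 1,3-dipolar cycloaddition of an azide to an alkyne. Partner A is `[N-:2]=[N+:8]=[N:9]c1ccc(F)cc1`, which bears N2, N8 and N9, and partner B is `[CH:7]#[C:1]OCC`, which bears C1 and C7. On paper N9 carries the fluorophenyl ring, C1 carries the ethoxy group and C7 carries a hydrogen. Two bonds form, N9-C1 and N2-C7, and the product has a five-membered ring made of C1, C7, N2, N8 and N9.

The forecaster reasoned that the ethoxy group on C1 would push electron density onto C7. It reasoned that the donor orbital of the alkyne would be largest at C7. The forecaster assumed that the accepting orbital of the aryl azide would have its large lobe on N2 and not on N9. From the structures one would then expect the main bonding at the transition state to lie between N2 and C7. The forecaster pictured N9 coming up to C1 only loosely. It concluded that N2-C7 should be the shorter forming bond and that N9-C1 should be considerably longer. On the cost of the step, the forecaster thought that the azide would have to bend and that the alkyne would have to lose linearity. It argued that two molecules coming together would pay an entropy cost at standard concentration. The forecaster expected the ethoxy group to lower the electronic barrier all the same. It guessed a figure for the free energy barrier and a length for each forming bond. The forecaster judged the transition state to be central because both bonds would be far from their final lengths and the ring would be clearly shaped.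

Now the optimised structure, starting at the unsubstituted end of the alkyne. There the calculation has N2-C7 at 2.19 Å at the transition state. The forecast of 2.05 Å for N2-C7 is 0.14 Å shorter than the calculated value and counts as a hit. At the carbon bearing the ethoxy group the structure has N9-C1 at 2.19 Å. The forecast of 2.40 Å for N9-C1 is 0.21 Å longer than the calculated value. The guess that N9-C1 would be considerably longer than N2-C7 does not hold: the forming bonds come out equal in length. For scale, the finished ring has N2-C7 at 1.36 Å at the product end of the path and N9-C1 at 1.37 Å.

Lengths alone give a chemist only part of the story, and bond orders fill in the rest. By bond order is meant the Wiberg bond order in the IAO basis, by charge the IAO charge, at B3LYP-D3(BJ)/def2-SVP. The new links stand as N2-C7 with a bond order of 0.29 at the transition state and N9-C1 with a bond order of 0.24. Within the azide chain and the alkyne the same structure has N9-N8 with a bond order of 1.43, N8-N2 with a bond order of 2.13 and C1-C7 with a bond order of 2.44. The two forming bonds have made 21% of their change in bond order on average. The blind forecast that the transition state would be central does not hold: the transition state is early. At the transition state, N2-C7 and N9-C1 are about equally far along. Along the reaction coordinate, the path has a single stage.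

That leaves the price of the step. Unless something else is named, barriers are counted from the separated molecules and given in free energy (low modes after Grimme, 1 M), in the gas phase, at ωB97M-V/def2-TZVP//B3LYP-D3(BJ)/def2-SVP. For the reshaping of the two partners, the 17.8 kcal/mol of electronic energy to distort partner A, the 8.4 kcal/mol of electronic energy to distort partner B and the electronic interaction energy of -13.6 kcal/mol between them add up to the barrier of 12.6 kcal/mol in electronic energy above the separated molecules at B3LYP-D3(BJ)/def2-SVP in the gas phase. The full climb comes out as a 29.6 kcal/mol barrier at ωB97M-V/def2-TZVP//B3LYP-D3(BJ)/def2-SVP in the gas phase, in free energy (low modes after Grimme, 1 M), above the separated molecules. The blind forecast of 26.0 kcal/mol for the barrier in free energy (low modes after Grimme, 1 M) above the separated molecules at ωB97M-V/def2-TZVP//B3LYP-D3(BJ)/def2-SVP in the gas phase lies 3.6 kcal/mol under the calculated value.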